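`[CH2:1]=[N+:3]=[N-:4].FC(F)[C:9]#[CH:5]>>FC(F)[C:9]1=[CH:5][N:4]=[N:3][CH2:1]1`

`O=S(=O)(c1ccccc1)[CH:1]=[N+:3]=[N-:4].FC(F)[C:9]#[CH:5]>>O=S(=O)(c1ccccc1)[C@@H:1]1[N:3]=[N:4][CH:5]=[C:9]1C(F)F`

Each of the two reactions drawn here, read from left to right, is a 1,3-dipolar cycloaddition of a diazo compound to an alkyne.

One swap between the drawings: where the hydrogen member has a hydrogen on C1, the phenylsulfonyl member has a phenylsulfonyl group, its sulfur bonded straight to C1 and carrying two oxygens and a phenyl ring. A second hydrogen stays on C1 in both.

Note the diazo part: a chain of three atoms, C1, N3 and N4, with a positive formal charge on N3 and a negative one on N4. For the hydrogen member this molecule is plain diazomethane. The partner is one and the same alkyne in both reactions: C5 is the terminal carbon and holds a hydrogen, and C9, triply bonded to C5, holds a difluoromethyl group.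

Bonds, for both members: two form, C1-C9 and N4-C5, and none breaks. C1-N3 drops to a single bond, and C9-C5 drops to a double bond. N3-N4 is drawn double on both sides of the arrow.

Worth remembering: the swapped group stands directly on C1, a reacting atom and one end of the new C1-C9 bond.

Each product is a five-membered ring, running C1, N3, N4, C5, C9 and back to C1, with the difluoromethyl group on C9. In the hydrogen member's product C1 is a methylene; in the phenylsulfonyl member's product C1 is a stereocentre, drawn as a single configuration.

Every barrier below is an electronic energy in the gas phase; for either member a barrier is the height above the separated molecules; one set of geometries, from B3LYP-D3(BJ)/def2-SVP, serves both levels; which barrier is the lower is said only for gaps over 1.0 kcal/mol.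

The hydrogen member comes to a barrier of 12.0 kcal/mol at B3LYP/def2-SVP, the phenylsulfonyl member to one of 17.7 kcal/mol; the gap is 5.7 kcal/mol, and the lower barrier is the hydrogen member's.

At B3LYP-D3(BJ)/def2-SVP, the hydrogen member has a barrier of 7.1 kcal/mol and the phenylsulfonyl member one of 8.0 kcal/mol; at 0.9 kcal/mol apart the two are too close to call.

Between B3LYP/def2-SVP and B3LYP-D3(BJ)/def2-SVP the two barriers move by -4.9 kcal/mol (the hydrogen member) and -9.7 kcal/mol (the phenylsulfonyl member); the phenylsulfonyl member's barrier less the hydrogen member's makes a gap of +5.7 kcal/mol before the change and of +0.9 kcal/mol after, a move of 4.8 kcal/mol.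

Taking the counted pairs of the class together, 327 pairs of 313 reactions, by size, the median move is 6.9 kcal/mol for a barrier and 0.7 kcal/mol for a gap, and eight gaps of ten move by 1.8 kcal/mol or less; where the gap is called at B3LYP/def2-SVP, in 238 pairs, the order holds at B3LYP-D3(BJ)/def2-SVP in 184, turns in 11 and is too close to call in 43; the count holds this pair too.

If a further pair of this class is in question, the gap at B3LYP-D3(BJ)/def2-SVP is usually found within 1.8 kcal/mol of the gap at B3LYP/def2-SVP; the barriers themselves move at least twice as far: 6.9 kcal/mol in the median against 0.7 kcal/mol; what is counted is how the change of level carries through a pair, not the error of either level.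

For this pair the gap's move is 4.8 kcal/mol: beyond the 1.8 kcal/mol of eight in ten; the order of the two is called at B3LYP/def2-SVP and too close to call at B3LYP-D3(BJ)/def2-SVP.

How often such an estimate holds was counted on some computed cases of the class; for further cases it may hold less often.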